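`[CH3:7][OH:4].CC(C)(C)C/[CH:5]=[N:8]/C`

Which of the bonds H7-C5, H4-N8, H7-C7 and O4-H4 are made, and which are broken, in `[CH3:7][OH:4].CC(C)(C)C/[CH:5]=[N:8]/C>>[CH2:7]=[O:4].CC(C)(C)C[CH2:5][NH:8]C`? As drawn, from left to right, this step is an uncatalysed transfer of two hydrogens from an alcohol to an imine. H7-C5 and H4-N8 form; H7-C7 and O4-H4 break.

What are the two molecules on the left? `[CH3:7][OH:4]` is methanol: C7 carries three hydrogens, H7 among them, and O4 carries H4. `C/[N:8]=[CH:5]/CC(C)(C)C` is an imine with a double bond between C5 and N8.

What sits at the imine's reacting atoms? C5 carries one hydrogen and a methylene group that leads on to a tert-butyl group. N8 carries a methyl group, drawn trans to that methylene across C5-N8.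

Where does each hydrogen go? H7 passes from C7 to C5, and H4 passes from O4 to N8.

What becomes of the two bonds between the heavy atoms? C7-O4 rises to a double bond, and this gives formaldehyde, `C=O`. C5-N8 drops to a single bond, and this gives the amine `CNCCC(C)(C)C`.

No structure was relaxed in a solvent model: each such model acts on the gas-phase geometries as they are; each barrier stands above the separated molecules; one level serves throughout, B3LYP-D3(BJ)/def2-SVP, and the energies are electronic. From the gas phase to a conductor-like polarizable continuum model of acetonitrile this step's barrier goes from 19.0 kcal/mol to 20.1 kcal/mol; that makes a shift of +1.1 kcal/mol. Among the steps counted for the class, 167 in all, this change of medium moves the barrier by +1.3 kcal/mol in the median; +0.6 kcal/mol to +1.9 kcal/mol covers eight of ten steps; this step, itself counted, lies within that span. As for a further step of this class, the class's rule gives that step's barrier in the conductor-like model of acetonitrile as the one in the gas phase plus 1.3 kcal/mol; the margin on that is 0.7 kcal/mol (so far does the span reach from its median); no error of a continuum model is in that margin, only the spread of the shift; with 0.7 kcal/mol of margin on 1.3 kcal/mol, eight cases of ten share the sign of the shift, while its size runs from +0.6 kcal/mol to +1.9 kcal/mol. On the present step 19.0 kcal/mol plus 1.3 kcal/mol comes out at 20.3 kcal/mol; in the conductor-like model of acetonitrile the calculation finds 20.1 kcal/mol, and that leaves 0.2 kcal/mol, inside the margin; had nothing been added, 1.1 kcal/mol would lie between the two. B3LYP-D3(BJ)/def2-SVP puts this step's gas-phase barrier too low: on the same geometries ωB97M-V/def2-TZVP gives 29.8 kcal/mol.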